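In `C[C@H:4](C(F)(F)F)/[CH:7]=[CH:2]\[CH:1]=[CH2:3]` the carbon C4 carries four different neighbours: a methyl group, a trifluoromethyl group, the hydrogen H4 and the vinylic carbon C7. From C7 the chain runs on through C2 and C1 to the terminal methylene carbon C3, with double bonds drawn between C7 and C2 and between C1 and C3. The trifluoromethyl group therefore stands directly on the carbon that gives up the hydrogen, while the carbon that receives it bears hydrogens only. In the product `C/[C:4](C(F)(F)F)=[CH:7]\[CH:2]=[CH:1]/[CH3:3]` the former H4 sits on C3, which has become a methyl group, and C4 has become part of the conjugated chain. Reading the two drawings against each other gives the whole list of changes. H4-C4 breaks and H4-C3 forms. C4-C7 rises to a double bond and C7-C2 drops to a single bond. C2-C1 rises to a double bond and C1-C3 drops to a single bond. One hydrogen travels from one end of a five-carbon unit to the other, and the two double bonds each shift by one position. The saddle point of this step and the minima on both sides were optimised at B3LYP-D3(BJ)/def2-SVP in the gas phase; the other levels are single points on those geometries. How high is the barrier of this hydrogen shift, and what number does each level attach to it? A convention comes before any energy: unless something else is named, an energy here is an electronic energy at B3LYP-D3(BJ)/def2-SVP in the gas phase, and a barrier is counted from the reactant at its lowest located minimum. For the barriers, on the geometries optimised at B3LYP-D3(BJ)/def2-SVP, the saddle point's and those of the minima on both sides, the barrier in electronic energy above the reactant at its lowest located minimum in the gas phase comes to 36.6 kcal/mol at B3LYP-D3(BJ)/def2-SVP, 39.7 kcal/mol at M06-2X/6-311+G(d,p), 39.3 kcal/mol at M06-2X/6-31G(d), 39.5 kcal/mol at ωB97X-D/6-311+G(d,p) and 39.9 kcal/mol at ωB97X-D/def2-TZVP.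

What separates the two sides of the reaction in energy? At the level of the geometries the calculation finds a reaction energy in electronic energy between the separate, relaxed molecules of the two sides at B3LYP-D3(BJ)/def2-SVP in the gas phase that comes to -3.1 kcal/mol. The first single-point level yields a reaction energy in electronic energy between the separate, relaxed molecules of the two sides at M06-2X/6-311+G(d,p)//B3LYP-D3(BJ)/def2-SVP in the gas phase that comes to -1.5 kcal/mol. With the other basis set the result is a reaction energy in electronic energy between the separate, relaxed molecules of the two sides at M06-2X/6-31G(d)//B3LYP-D3(BJ)/def2-SVP in the gas phase that comes to -2.6 kcal/mol. Next stands a reaction energy in electronic energy between the separate, relaxed molecules of the two sides at ωB97X-D/6-311+G(d,p)//B3LYP-D3(BJ)/def2-SVP in the gas phase that comes to -1.9 kcal/mol. The remaining level has a reaction energy in electronic energy between the separate, relaxed molecules of the two sides at ωB97X-D/def2-TZVP//B3LYP-D3(BJ)/def2-SVP in the gas phase that comes to -2.1 kcal/mol.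

How does each barrier stand against that of the geometry's own level? Going from B3LYP-D3(BJ)/def2-SVP to M06-2X/6-311+G(d,p)//B3LYP-D3(BJ)/def2-SVP, in electronic energy in the gas phase, raises the barrier, counted from the reactant at its lowest located minimum, by 3.1 kcal/mol. Going from B3LYP-D3(BJ)/def2-SVP to M06-2X/6-31G(d)//B3LYP-D3(BJ)/def2-SVP, in electronic energy in the gas phase, raises the barrier, counted from the reactant at its lowest located minimum, by 2.7 kcal/mol. Going from B3LYP-D3(BJ)/def2-SVP to ωB97X-D/6-311+G(d,p)//B3LYP-D3(BJ)/def2-SVP, in electronic energy in the gas phase, raises the barrier, counted from the reactant at its lowest located minimum, by 2.9 kcal/mol. Going from B3LYP-D3(BJ)/def2-SVP to ωB97X-D/def2-TZVP//B3LYP-D3(BJ)/def2-SVP, in electronic energy in the gas phase, raises the barrier, counted from the reactant at its lowest located minimum, by 3.4 kcal/mol.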